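Problem for the notebook: `C[C:6]#[CH:5].C[C:9](=[O:7])[C:1](C)=[CH2:8]>>C[C:6]1=[CH:5][O:7][C:9]2(C)[CH2:8][C:1]12C`. How high is the barrier for this addition, and of the two new carbon-carbon bonds, C1-C6 and C9-C8, which is further along at the transition state? Answer in the following convention. The RGD1 data set reports no path followed from this saddle point at a DFT level; it assigned the saddle point to this reaction with a trained classifier. The saddle point and the energies are the set's: electronic energies at B3LYP-D3/TZVP in the gas phase, each side as the set optimised it, each molecule on its own. Ours, at B3LYP-D3(BJ)/def2-SVP on the set's geometries, are the bond orders (Wiberg, IAO basis) and the IAO charges.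

Solution. Read the structures as drawn. One reactant is the alkyne `C[C:6]#[CH:5]`, with a methyl group on C6 and a hydrogen on C5. The other is `C[C:9](=[O:7])[C:1](C)=[CH2:8]`, where the carbonyl carbon C9 is bonded to the alkene carbon C1, and C1 carries the methylene C8. In the product `C[C:6]1=[CH:5][O:7][C:9]2(C)[CH2:8][C:1]12C`, C6 is bonded to C1 and C5 to O7, so a five-membered ring holds C6, C5, O7, C9 and C1. On top of that C8 is bonded to C9, so a three-membered ring of C9, C8 and C1 shares an edge with the other ring.

Bond bookkeeping: C1-C6 forms, O7-C5 forms, C9-C8 forms. C1-C8 drops to a single bond, C9-O7 drops to a single bond, and the triple bond C6-C5 is a double bond in the product. The reacting atoms form a ring of six atoms at the saddle point.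

How close are the three new contacts there? The optimised saddle point has C9-C8 at 2.31 Å and C1-C6 at 1.77 Å and O7-C5 at 2.02 Å at the transition state. How far has each of the two carbon-carbon bonds changed? On the shares: C1-C6 has made 61% of its change in bond order, and C9-C8 has made 20% of its change in bond order. On the two asked about: C1-C6 is further along than C9-C8 at the transition state. What about the carbon-oxygen contact? Here O7-C5 has made 33% of its change in bond order at the transition state.

How even is the whole set of changes? The analysis returns a synchronicity of 0.69 at the transition state.

How high is the climb? The calculation gives a barrier of 52.7 kcal/mol above the separate reactants. What does the product side look like energetically? The step comes with a -20.3 kcal/mol reaction energy. For the back reaction there is a reverse barrier above the product that comes to 73.0 kcal/mol.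

In short: a barrier of 52.7 kcal/mol above the separate reactants at B3LYP-D3/TZVP; C1-C6 further along than C9-C8 at the transition state.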